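`C[SiH:2](C)[CH2:3][C:9](c1ccoc1)=[O:4]>>C[SiH:2](C)[O:4][C:9](c1ccoc1)=[CH2:3]`

`C[SiH:2](C)[CH2:3][CH:9]=[O:4]>>C[SiH:2](C)[O:4][CH:9]=[CH2:3]`

One class holds both reactions shown: taken from left to right as drawn, either one is a 1,3-shift of a silyl group from carbon to oxygen.

The single change between the two structures is the group on C9: a 3-furyl ring in the 3-furyl member, a hydrogen atom in the hydrogen member. Left-hand sides, for my notes: in both members a dimethylsilyl group is bonded through Si2 to the methylene carbon C3, C3 is bonded to the carbonyl carbon C9, and C9 is doubly bonded to O4. That makes the 3-furyl member's left-hand side a ketone and the hydrogen member's an aldehyde. Right-hand sides: Si2 is bonded to O4, O4 to C9, and C9 is doubly bonded to C3, now a methylene end, which gives a silyl enol ether in both members. Bond changes, identical in the two members: Si2-O4 is a new bond, and Si2-C3 is lost. C3-C9 rises to a double bond, and C9-O4 drops to a single bond. Position of the group: directly on C9 on both sides, so on an atom whose bonds change. The 3-furyl group is a five-membered ring with one oxygen, joined to C9 through a ring carbon, and that ring carbon is three bonds from Si2 on either side.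

One definition serves both members: right-hand side less left-hand side, taken between the reactant and the product, each at its lowest located minimum; reaction energies are ranked with their signs, the more negative being the lower, and not ranked at 1.0 kcal/mol or less apart; in the solvent model no structure is relaxed again: reactants and products stand as optimised in the gas phase; what is compared throughout is the electronic reaction energy at B3LYP-D3(BJ)/def2-SVP.

The 3-furyl member's reaction energy in the gas phase amounts to -6.4 kcal/mol, the hydrogen member's to -9.5 kcal/mol, so that the hydrogen member lies 3.1 kcal/mol lower.

The 3-furyl member has a reaction energy of -4.6 kcal/mol in a conductor-like polarizable continuum model of acetonitrile, the hydrogen member one of -7.6 kcal/mol; the hydrogen member's reaction energy is the lower of the two, by 3.0 kcal/mol.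

On paper, the hydrogen member's reaction forwards and the 3-furyl member's backwards add up to an exchange, whose energy is the hydrogen member's reaction energy less the 3-furyl member's.

The 3-furyl member's reaction energy shifts by +1.8 kcal/mol between the gas phase and the conductor-like model of acetonitrile; the hydrogen member's shifts by +1.9 kcal/mol; that takes the difference from -3.1 kcal/mol to -3.0 kcal/mol: a change of 0.1 kcal/mol.

Within the class (196 counted pairs from 185 reactions), this change of medium shifts a reaction energy by 1.9 kcal/mol and the difference within a pair by 0.4 kcal/mol, median sizes; in eight pairs out of ten the difference changes by at most 0.7 kcal/mol; for the 145 pairs that can be ranked in the gas phase, the ranking in the conductor-like model of acetonitrile is the same in 135, reversed in none and too close to call in 10; that count includes this pair.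

Given a further pair from this class, the difference in the gas phase serves as the estimate in the conductor-like model of acetonitrile, to within 0.7 kcal/mol eight times out of ten; the lower member stays the lower in 135 of 145 pairs that can be ranked; the 0.4 kcal/mol of a difference compares with 1.9 kcal/mol for a reaction energy on its own: at least double; what is measured is the change of medium, not the error of the continuum model.

The rule, applied to this pair, misses by 0.1 kcal/mol, within the 0.7 kcal/mol allowed; and the hydrogen member keeps the lower reaction energy from the gas phase to the conductor-like model of acetonitrile.

How often such an estimate holds was counted on some computed cases of the class; for further cases it may hold less often.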